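What can I read off this molecule, and what do I carry from one side of its step to the other?

Let us start with the reactant, `C[C@@:1]1(Oc2ccccc2)[CH2:8][C:5](=O)[CH2:7]1`, a ketone with a four-membered ring. C1 carries a methyl group and a phenoxy group, the latter attached through its oxygen. C5, across the ring from C1, is the carbonyl carbon. C7 and C8 are methylene carbons, and each of them links C1 to C5. The whole step as drawn is `C[C@@:1]1(Oc2ccccc2)[CH2:8][C:5](=O)[CH2:7]1>>C[C:1](Oc1ccccc1)=[CH2:7].O=[C:5]=[CH2:8]`. As drawn, from left to right, this step is a [2+2] cycloreversion of a cyclobutanone to a ketene and an alkene.

The product side holds two molecules: the alkene `C[C:1](Oc1ccccc1)=[CH2:7]`, a phenyl enol ether, and the ketene `O=[C:5]=[CH2:8]`. Two bonds of the ring break: C8-C1 breaks, and C7-C5 breaks. The four ring carbons end up as two pairs, C1 with C7 in the alkene and C5 with C8 in the ketene. No new bond joins two atoms that were apart in the reactant. C1-C7 rises to a double bond, which gives the alkene a carbon bearing the methyl and phenoxy groups and, in C7, a methylene end. C8-C5 rises to a double bond, and C5 then has double bonds to both its oxygen and C8, the methylene end of the ketene.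

The class is one in which one molecule becomes two; each reaction energy is the difference between the separate, relaxed molecules of the two sides: what the product side has, less what the reactant side has; the level is B3LYP-D3(BJ)/def2-SVP in the gas phase, for geometries and harmonic frequencies too. The correction of this step is -4.6 kcal/mol: its reaction energy is 24.0 kcal/mol in electronic energy and 19.4 kcal/mol with zero-point energy. Every vibration keeps some energy even at absolute zero, its zero-point energy; where one molecule splits, some of its vibrations turn into translation and rotation of the two parts, which takes from the product side's zero-point energy. Over 8,144 computed steps of every class in which one molecule becomes two (up to 24 non-hydrogen atoms), the median of the corrections is -3.8 kcal/mol and four in five fall between -5.0 kcal/mol and -2.4 kcal/mol; for any such step of a class not counted here: take 3.8 kcal/mol off its electronic reaction energy; margin 1.4 kcal/mol. Counting this class alone, 53 steps give a median correction of -4.6 kcal/mol, four in five between -5.0 kcal/mol and -4.4 kcal/mol; this step lies inside that range. With the class known, take 4.6 kcal/mol off a further step's electronic reaction energy to get the one with zero-point energy, with a margin of 0.4 kcal/mol, that range's farthest reach from its median; a margin here is on the correction alone, not on the reaction energy's own accuracy. For this step the coarser estimate is 20.2 kcal/mol, the computed value 19.4 kcal/mol: 0.8 kcal/mol away, inside the coarser rule's margin of 1.4 kcal/mol. The class's rule on this step: 24.0 kcal/mol less 4.6 kcal/mol gives 19.4 kcal/mol, which is the computed value to the tenth; on this step the class's rule is the closer of the two.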